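`CC(=O)/[CH:9]=[N+:1](/C)[O-:7].COC(=O)CC[C:3]#[CH:4]>>COC(=O)CC[C:3]1=[CH:4][C@H:9](C(C)=O)[N:1](C)[O:7]1`

`CC(=O)/[CH:9]=[N+:1](/C)[O-:7].c1ccc(C[C:3]#[CH:4])nc1>>CC(=O)[C@H:9]1[N:1](C)[O:7][C:3](Cc2ccccn2)=[CH:4]1`

The two reactions shown share their class: either one, taken from left to right as drawn, is a 1,3-dipolar cycloaddition of a nitrone to an alkyne.

The same nitrone stands on the left-hand side of the (methoxycarbonyl)methyl member and of the 2-pyridyl member. In it, C9 carries an acetyl group and a hydrogen and is double-bonded to N1, while N1 carries a methyl group and O7; N1 has the formal positive charge and O7 the formal negative one. Its partner on that side is a terminal alkyne, with the triple bond C4-C3, a hydrogen on C4 and a methylene group on C3. The right-hand side of each member is one molecule with a ring of five atoms: O7, N1, C9, C4 and C3. This ring has two bonds that the left-hand side has not: C9-C4 forms, and O7-C3 forms. C9-N1 drops to a single bond. C4-C3 is a double bond on the right-hand side. The formal charges on N1 and O7 are gone.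

The two members differ in one group, which sits on the methylene group attached to C3. In the (methoxycarbonyl)methyl member, that methylene carries a second methylene ending in the methyl ester. In the 2-pyridyl member, it carries a pyridine ring, attached through the ring carbon next to the ring nitrogen. The changed group stands on no atom whose bonds change: on each side of either reaction, one methylene group separates it from C3.

Either member's reaction energy is a difference between the separate, relaxed molecules of the two sides: right-hand side less left-hand side; the same structures, optimised at B3LYP-D3(BJ)/def2-SVP, are used for both kinds of energy, and the harmonic frequencies come from that level; only the kind of energy changes; level and medium stay B3LYP-D3(BJ)/def2-SVP and the gas phase; reaction energies are ranked with their signs, the more negative being the lower, and not ranked at 1.0 kcal/mol or less apart; each free energy is that of ideal gases at 1 atm and 298.15 K; both reactions join two molecules into one; the entropy lost with the free motion of two molecules enters only the free energy, with a plus sign.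

In electronic energy, -50.7 kcal/mol is computed as the reaction energy of the (methoxycarbonyl)methyl member, -48.9 kcal/mol as that of the 2-pyridyl member: the (methoxycarbonyl)methyl member is lower in reaction energy by 1.8 kcal/mol.

The (methoxycarbonyl)methyl member's reaction energy in free energy amounts to -31.9 kcal/mol, the 2-pyridyl member's to -32.7 kcal/mol: a difference of 0.8 kcal/mol, too close to call.

The difference, the 2-pyridyl member's reaction energy less the (methoxycarbonyl)methyl member's, is itself a reaction energy: that of a formal exchange, the 2-pyridyl member's reaction run forwards and the (methoxycarbonyl)methyl member's run backwards.

The step from electronic energy to free energy changes the reaction energy of the (methoxycarbonyl)methyl member by +18.8 kcal/mol and that of the 2-pyridyl member by +16.2 kcal/mol; the difference was +1.8 kcal/mol and becomes -0.8 kcal/mol: a change of 2.6 kcal/mol.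

Within the class (480 counted pairs from 459 reactions), the median sizes are 16.8 kcal/mol for the shift of a reaction energy and 0.5 kcal/mol for the change of a difference; in eight pairs out of ten the change stays at 1.1 kcal/mol or less; of 313 pairs with a lower member in electronic energy, that member is still the lower in free energy in 283, the other one in none, and the call is too close in 30; this pair was itself counted for the class.

For one more pair from the class, carry the difference in electronic energy over unchanged; eight times out of ten the difference in free energy lies within 1.1 kcal/mol of that; the ranking is kept in 283 of 313 ranked pairs; one reaction energy alone shifts by 16.8 kcal/mol in the median, at least double the 0.5 kcal/mol of a difference; the counts compare one setting with the other and give no verdict on the harmonic treatment.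

Held against that rule, this pair's difference changes by 2.6 kcal/mol, outside the rule's 1.1 kcal/mol; in electronic energy the lower reaction energy belongs to the (methoxycarbonyl)methyl member; in free energy the call is too close.

How often such an estimate holds was counted on some computed cases of the class; for further cases it may hold less often.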